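`C=CC[N:3]=[N+:4]=[N-:5].FC(F)(F)[C:2]#[CH:1]`

Two bonds have to be made in this step, N3-C2 and N5-C1, and no bond is marked as breaking. The partners are the allyl azide `C=CC[N:3]=[N+:4]=[N-:5]` and the alkyne `FC(F)(F)[C:2]#[CH:1]`. N3 is the azide nitrogen that carries the allyl group, N4 is the central nitrogen, and N5 is the terminal one. C2 is the alkyne carbon that bears the trifluoromethyl group, and C1 is the alkyne carbon that bears hydrogen. With both new bonds in place, the atoms N3, N4, N5, C1 and C2 are joined in a five-membered ring, and the trifluoromethyl group stands on the ring carbon next to the allyl-bearing nitrogen, as drawn in `C=CCn1nncc1C(F)(F)F`.

The structures fix the connectivity and leave the energetics open. How high does the saddle point lie above the two molecules? And when one speaks of the barrier of this step, which number is meant? One saddle point can be quoted in several ways, each of them correct within its own convention, and a convention has to be named at the outset. For what comes next, unless something else is named, an energy here is an electronic energy at ωB97M-V/def2-TZVP on geometries from B3LYP-D3(BJ)/def2-SVP in the gas phase, and a barrier is counted from the separated molecules.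

Within that convention the calculation gives a barrier of 14.9 kcal/mol in electronic energy above the separated molecules at ωB97M-V/def2-TZVP//B3LYP-D3(BJ)/def2-SVP in the gas phase.

What do other functionals and basis sets return for the same geometries? Placed side by side, on the geometries optimised at B3LYP-D3(BJ)/def2-SVP, the saddle point's and those of the minima on both sides, the barrier in electronic energy above the separated molecules in the gas phase comes to 8.5 kcal/mol at B3LYP-D3(BJ)/def2-SVP, 14.0 kcal/mol at M06-2X/6-311+G(d,p), 14.9 kcal/mol at ωB97X-D/6-311+G(d,p) and 14.9 kcal/mol at ωB97M-V/def2-TZVP. Each single-point level can also be referred to the level of the geometry itself. For one of them, set against B3LYP-D3(BJ)/def2-SVP, M06-2X/6-311+G(d,p)//B3LYP-D3(BJ)/def2-SVP raises the barrier, counted from the separated molecules, by 5.5 kcal/mol, both in electronic energy in the gas phase. For another, set against B3LYP-D3(BJ)/def2-SVP, ωB97X-D/6-311+G(d,p)//B3LYP-D3(BJ)/def2-SVP raises the barrier, counted from the separated molecules, by 6.4 kcal/mol, both in electronic energy in the gas phase. These are statements about one set of geometries, and nothing in them ranks the methods.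

What remains is the surroundings of the reacting molecules. How does the barrier respond when a continuum description of a solvent is switched on? In the first case examined, going from the gas phase to a conductor-like polarizable continuum model of acetonitrile at B3LYP-D3(BJ)/def2-SVP, in electronic energy, raises the barrier, counted from the separated molecules, by 2.2 kcal/mol. In the second case, going from the gas phase to a conductor-like polarizable continuum model of toluene at B3LYP-D3(BJ)/def2-SVP, in electronic energy, raises the barrier, counted from the separated molecules, by 1.2 kcal/mol. In the third case, going from the gas phase to the SMD (solvation model based on density) continuum model of toluene at B3LYP-D3(BJ)/def2-SVP, in electronic energy, moves the barrier, counted from the separated molecules, by 0.0 kcal/mol, which counts as about the same.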